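The bonds to be made and changed carry their atom labels in the reaction `C[Si](C)(C)[C:8]#[N+:4][O-:2].COC(=O)[C:9]#[C:7]C(F)(F)F>>COC(=O)[c:9]1[o:2][n:4][c:8]([Si](C)(C)C)[c:7]1C(F)(F)F`. As drawn, from left to right, this step is a 1,3-dipolar cycloaddition of a nitrile oxide to an alkyne.

Two bonds form, C8-C7 and O2-C9, and no bond breaks outright: every pair of atoms joined in the reactants stays joined in the product. The nitrile oxide supplies an open chain of three reacting atoms, C8, N4 and O2. C8 is triple-bonded to N4, and N4 is singly bonded to O2. N4 carries a formal positive charge and O2 a formal negative charge. C8 bears a trimethylsilyl group, a silicon atom with three methyl groups, and O2 is the end of the chain, bonded to N4 alone.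

The alkyne supplies the triple bond C9-C7, and neither of its carbons bears hydrogen. C9 carries the ester group, a methyl ester joined through its carbonyl carbon. C7 carries the trifluoromethyl group. The two ends of the alkyne therefore differ, and the reaction as drawn pairs them in one definite way: C8, the carbon with silicon on it, bonds to C7, the carbon bearing the trifluoromethyl group, and the terminal O2 bonds to C9, the carbon bearing the ester group.

C8-N4 drops to a double bond, and C7-C9 drops to a double bond. The product is a five-membered ring of one oxygen, one nitrogen and three carbons, closed by the two new bonds. It carries no formal charges, and the trimethylsilyl, trifluoromethyl and ester groups all stand on the ring carbons.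

B3LYP-D3(BJ)/def2-SVP for energies, geometries and harmonic frequencies alike, ideal gases at 298.15 K and 1 atm each; in this class two molecules meet at the saddle point, and barriers count from the separated molecules. The Gibbs free energy of activation is the electronic barrier plus the changes in zero-point energy and thermal enthalpy, plus the entropy term, which is minus the temperature times the change in entropy. The barrier goes from 7.8 kcal/mol in electronic energy to 22.0 kcal/mol in free energy: by +14.2 kcal/mol. By itself the entropy term is +14.0 kcal/mol: two molecules that moved freely are one unit at the saddle point, and that motion is now vibration. Four in five of 118 counted reactions of the class show a correction from +11.8 kcal/mol to +15.2 kcal/mol, median +13.4 kcal/mol; here it lies inside that range. A margin of 1.8 kcal/mol around the electronic barrier plus 13.4 kcal/mol took in at least four in five of these reactions: keep it for a further reaction. This reaction's own sum, 21.2 kcal/mol, misses the computed 22.0 kcal/mol by 0.8 kcal/mol: inside the margin.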